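The problem is the rearrangement `C=[C:4](N)[C:2](=O)[CH:3]=[C:6](N)N>>C=[C:4](N)[C:6](N)(N)[CH:3]=[C:2]=O`. How high is the barrier, and how long are C6-C4 and C2-C4 at the transition state? On the convention of the answer: barriers are counted from the reactant as the data set optimised it on its own; unless something else is named they are given in electronic energy, in the gas phase, at B3LYP-D3/TZVP. The energies are the RGD1 data set's own, at B3LYP-D3/TZVP; the set assigned the saddle point to this reaction with a trained classifier and reports no path followed from it at a DFT level; bond orders and charges are ours, at B3LYP-D3(BJ)/def2-SVP on the data set's geometries.

Which bonds change? In the reactant C4, the inner carbon of the aminovinyl group, is bonded to the carbonyl carbon C2. In the product it is bonded to C6, the carbon that carries two amino groups. So C6-C4 forms and C2-C4 breaks. As drawn, C2-C3 rises to a double bond and C6-C3 drops to a single bond, which leaves a ketene unit made of C3, C2 and the oxygen.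

What kind of transition state is this? The four reacting atoms C4, C2, C3 and C6 form a ring of four, and the migrating carbon C4 has to hold on to both C2 and C6 there.

What would one expect for the barrier from the structures alone? The forecaster pictured C2-C4 loosening with its electron pair kept on C4. It reasoned that the remaining fragment would carry a positive charge shared with C6 and both amino nitrogens. It thought that a vinyl carbon bearing an amino group would be a poor carrier of negative charge. The forecaster concluded that the charge separation would be supported on one side only, and it judged that the four-centre arrangement would be awkward for a migrating carbon. The barrier was therefore expected to stand above those of ordinary pericyclic rearrangements.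

How high is the barrier? For this step the calculation gives a barrier of 72.2 kcal/mol in electronic energy at B3LYP-D3/TZVP in the gas phase (above the reactant as the data set optimised it on its own). On the height of the barrier: the blind forecast of 46.0 kcal/mol for the barrier in electronic energy at B3LYP-D3/TZVP in the gas phase (above the reactant as the data set optimised it on its own) came out 26.2 kcal/mol too low.

Where does the product stand? The calculation gives a reaction energy of 30.7 kcal/mol in electronic energy at B3LYP-D3/TZVP in the gas phase (between the molecules of the two sides, each as the data set optimised it on its own). For the way back it gives a reverse barrier of 41.5 kcal/mol in electronic energy at B3LYP-D3/TZVP in the gas phase (above the product as the data set optimised it on its own).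

How long should the two bonds be at the saddle point? The forecaster expected C2-C4 to be stretched yet still held. It expected C6-C4 to be the longer of the two, since it pictured the migrating carbon as closer to its old partner than to the new centre.

What does the geometry show? The calculation gives 2.09 Å for C6-C4 and 2.06 Å for C2-C4 at the transition state. For the forming bond, the forecast of 2.25 Å for C6-C4 came out 0.16 Å too long. For the breaking bond, the forecast of 2.05 Å for C2-C4 came out 0.01 Å too short, which counts as a hit.

How much bonding is left in the four-membered ring? On the meaning of the terms: charges are IAO charges and bond orders are Wiberg bond orders in the IAO basis, at B3LYP-D3(BJ)/def2-SVP on the data set's geometries. The calculation finds C6-C4 with a bond order of 0.38 at the transition state and C2-C4 with a bond order of 0.35. The other two ring bonds appear as C2-C3 with a bond order of 1.58 and C6-C3 with a bond order of 1.01.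

How is the charge spread over the ring carbons? The calculation puts C4 with a charge of -0.04 e, beside C2 with a charge of 0.37 e and C6 with a charge of 0.32 e.

The answer: a barrier of 72.2 kcal/mol in electronic energy at B3LYP-D3/TZVP in the gas phase (above the reactant as the data set optimised it on its own); C6-C4 at 2.09 Å and C2-C4 at 2.06 Å at the transition state.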